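Let us begin with what stands on the board: `Fc1ccc([NH2+:6][BH3-:8])cc1.O=[C:2]=[O:7]>>Fc1ccc([NH:6][BH2:8])cc1.O=[CH:2][OH:7]`. On the left, N6 bears the fluorine-substituted benzene ring, two hydrogens, H6 among them, and the boron atom B8, and it carries a formal positive charge. B8 carries the matching formal negative charge and three hydrogens, H8 among them. In the second molecule, C2 stands between two doubly bonded oxygens, and O7 is one of them. On the right, C2 bears the former H8, O7 bears the former H6, and N6 is still joined to the ring and to B8. H6-O7 forms and H8-C2 forms, while H6-N6 breaks and B8-H8 breaks. C2-O7 drops to a single bond.

As drawn, from left to right, this step is a transfer of two hydrogens from an amine borane to carbon dioxide.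

What does it take to reach the saddle point of this transfer? When we quote that figure, where is our zero: at the two molecules apart, or at the two gathered in a complex? And what happens to the figure when we change the functional and the basis set?

We fix our convention now: what follows is electronic energy at ωB97M-V/def2-TZVP on geometries from B3LYP-D3(BJ)/def2-SVP in the gas phase wherever nothing else is named, with each barrier counted from the separated molecules. For this saddle point the calculation gives a 21.5 kcal/mol barrier in electronic energy above the separated molecules at ωB97M-V/def2-TZVP//B3LYP-D3(BJ)/def2-SVP in the gas phase.

Now let us move the zero. The same saddle point then has a 27.2 kcal/mol barrier in electronic energy above the complex of the two partners at ωB97M-V/def2-TZVP//B3LYP-D3(BJ)/def2-SVP in the gas phase.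

How far apart do the two zeros lie on the level that built the geometries? Counted from the complex of the two partners the barrier in electronic energy at B3LYP-D3(BJ)/def2-SVP in the gas phase is 7.7 kcal/mol higher than counted from the separated molecules. One caution: in a basis of this size each partner borrows the other's basis functions once the two are close, which lowers the complex and the transition state by a few kcal/mol against the separated molecules (basis-set superposition).

Next we hold the structures still and change only the method of the energy. Across the levels we have, the barrier in electronic energy above the separated molecules in the gas phase, always with the saddle point and the minima on both sides as optimised at B3LYP-D3(BJ)/def2-SVP, comes to 13.9 kcal/mol at B3LYP-D3(BJ)/def2-SVP, 12.2 kcal/mol at PBE0-D3(BJ)/def2-SVP, 15.7 kcal/mol at PBE0-D3(BJ)/def2-TZVP and 21.5 kcal/mol at ωB97M-V/def2-TZVP. We can take the shifts one at a time, each against the level of the geometries. In electronic energy in the gas phase, the change from B3LYP-D3(BJ)/def2-SVP to PBE0-D3(BJ)/def2-SVP//B3LYP-D3(BJ)/def2-SVP lowers the barrier, counted from the separated molecules, by 1.7 kcal/mol. The second shift goes on the board beneath it: in electronic energy in the gas phase, the change from B3LYP-D3(BJ)/def2-SVP to PBE0-D3(BJ)/def2-TZVP//B3LYP-D3(BJ)/def2-SVP raises the barrier, counted from the separated molecules, by 1.8 kcal/mol.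

Where does the step lead? The path ends with a reaction energy of -0.4 kcal/mol in electronic energy between the minima at the two ends of the path at B3LYP-D3(BJ)/def2-SVP in the gas phase. The same two minima also carry a reaction energy of 0.4 kcal/mol in electronic energy between the minima at the two ends of the path at ωB97M-V/def2-TZVP//B3LYP-D3(BJ)/def2-SVP in the gas phase.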